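Let us look at what sits on the reacting atoms in `[BH3-:3][NH3+:2].C[C:8](C)=[N:6]c1ccc(Br)cc1>>[BH2:3][NH2:2].C[CH:8](C)[NH:6]c1ccc(Br)cc1`. B3 and N2 are bonded to each other, B3 carries H3, N2 carries H2, and two methyl groups sit on C8. H2-N2 and B3-H3 break, while H2-N6 and H3-C8 form. The other member swaps the imine for `COC(=O)C[N:6]=[C:8](C)C`. C8 keeps its two methyl groups, and the change sits on N6, an atom that forms a new bond in this step. N6 carries the 4-bromophenyl ring directly in one member. In the other it carries the (methoxycarbonyl)methyl group, with a methylene carbon between N6 and the ester group.

The forecaster reasoned that H3 moving to C8 would be the demanding part of the transfer. The forecaster expected the 4-bromophenyl ring to conjugate with the imine and pull its pi-star orbital down. It reasoned that the ester would act only inductively across the methylene carbon. The forecaster concluded that the 4-bromophenyl member would have the lower barrier, and it guessed how wide the gap would be.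

What follows is electronic energy at ωB97M-V/def2-TZVP on geometries from B3LYP-D3(BJ)/def2-SVP in the gas phase wherever nothing else is named, with each barrier counted from the separated molecules. The blind forecast that the 4-bromophenyl member would have the lower barrier does not hold: the barrier in electronic energy above the separated molecules at ωB97M-V/def2-TZVP//B3LYP-D3(BJ)/def2-SVP in the gas phase for the (methoxycarbonyl)methyl member, 10.8 kcal/mol, is lower than that for the 4-bromophenyl member, 12.4 kcal/mol. From one member to the other, the barrier in electronic energy above the separated molecules at ωB97M-V/def2-TZVP//B3LYP-D3(BJ)/def2-SVP in the gas phase of the 4-bromophenyl member lies 1.6 kcal/mol above that of the (methoxycarbonyl)methyl member. On the size of that gap, the blind forecast of 2.5 kcal/mol for the gap by which the 4-bromophenyl member would lie below the other, both barriers taken in electronic energy above the separated molecules at ωB97M-V/def2-TZVP//B3LYP-D3(BJ)/def2-SVP in the gas phase, came out 4.1 kcal/mol too large.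

Now we go to the transition states, and we begin at N6, where the change sits. By bond order is meant the Wiberg bond order in the IAO basis, at B3LYP-D3(BJ)/def2-SVP. How far has H2 moved between N2 and N6? H2-N2 and H2-N6 are about equally far along at the transition state of the 4-bromophenyl member, and at the transition state of the (methoxycarbonyl)methyl member, H2-N2 and H2-N6 are about equally far along. And H3, between B3 and C8? At the transition state of the 4-bromophenyl member, B3-H3 and H3-C8 are about equally far along, and at the transition state of the (methoxycarbonyl)methyl member, B3-H3 and H3-C8 are about equally far along. Setting the two hydrogens against each other in the aryl case, H2-N6 and B3-H3 are about equally far along at the transition state of the 4-bromophenyl member. Now we put the members side by side: the two members are about the same in the H2-N6 distance, the H3-C8 distance, the H2-N2 distance, the B3-H3 distance, the share of its change in bond order that H2-N6 has made, the share of its change in bond order that H3-C8 has made, the share of its change in bond order that H2-N2 has made and the share of its change in bond order that B3-H3 has made, all at the transition state. The transition state is early in both members.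

Where does the step end? Both members give `BN`, along with `CC(C)Nc1ccc(Br)cc1` in one case and `COC(=O)CNC(C)C` in the other, and the reaction energy in electronic energy between the separate, relaxed molecules of the two sides at ωB97M-V/def2-TZVP//B3LYP-D3(BJ)/def2-SVP in the gas phase for the (methoxycarbonyl)methyl member, -28.7 kcal/mol, and that for the 4-bromophenyl member, -28.4 kcal/mol, are about the same. We close on the level used for the geometries, where the barrier in electronic energy above the separated molecules at B3LYP-D3(BJ)/def2-SVP in the gas phase for the (methoxycarbonyl)methyl member, 1.7 kcal/mol, is lower than that for the 4-bromophenyl member, 5.3 kcal/mol.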